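`O=[C:8](C(F)(F)F)[O-:7].C[CH:5](C)[Br:9]`

Two bonds carry this reaction: O7-C5 forms and C5-Br9 breaks. The whole change, with labels on the reacting atoms, is `O=[C:8](C(F)(F)F)[O-:7].C[CH:5](C)[Br:9]>>C[CH:5](C)[O:7][C:8](=O)C(F)(F)F.[Br-:9]`.

The partners can be read straight from the drawings. The anion `O=[C:8](C(F)(F)F)[O-:7]` bears its formal negative charge on O7, which is attached to the carbonyl carbon C8; on the other side of C8 stands a trifluoromethyl group. The bromide `C[CH:5](C)[Br:9]` has C5 as a carbon with two methyl groups, one hydrogen and Br9. In the products, `C[CH:5](C)[O:7][C:8](=O)C(F)(F)F` has C5 attached to O7, and Br9 is on its own as `[Br-:9]` with the negative charge. The charge has therefore passed from the oxygen side to the bromine side.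

Several things are open. Does the path run through an intermediate? Where on it does the transition state lie? Do the two bonds at C5 change together or one after the other? How high is the barrier?

Two conventions are needed to follow the path. On the energies, energies are given in electronic energy at B3LYP-D3(BJ)/ma-def2-SVP (with p functions on hydrogen) in a conductor-like polarizable continuum model of acetonitrile, unless something else is named, and a barrier is counted from the complex of the two partners; the geometries were optimised in that medium too. On the bonds, bond orders are Wiberg bond orders in the IAO basis.

What is the overall shape of the path? According to the calculation, the path runs in one stage.

Now the reactant end of the path. The things to look at there are the distance from O7 to C5 and the state of the bond from C5 to Br9. In the computed path, at 3% of the stretch of the path in which the bonds change the electronic energy at B3LYP-D3(BJ)/ma-def2-SVP (with p functions on hydrogen) in a conductor-like polarizable continuum model of acetonitrile is 6.3 kcal/mol above the complex of the two partners, with O7-C5 at 2.77 Å (bond order 0.02), C5-Br9 at 2.20 Å (0.80).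

Where is the top? The quantity to watch next is the energy itself. On this path the transition state comes at 51% of the stretch of the path in which the bonds change. Its character can also be asked from the side of the bonds: judged by how far the bond changes have come, the transition state is central.

How do the two bonds stand at the top? The atoms to look at are again O7, C5 and Br9, now with the carbon between its two partners. The optimised saddle point region shows that at 51% of the stretch of the path in which the bonds change the electronic energy at B3LYP-D3(BJ)/ma-def2-SVP (with p functions on hydrogen) in a conductor-like polarizable continuum model of acetonitrile is 16.0 kcal/mol above the complex of the two partners, with O7-C5 at 2.25 Å (bond order 0.21), C5-Br9 at 2.72 Å (0.33). As for which bond has come further there, C5-Br9 is further along than O7-C5 at the transition state.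

What remains to be seen at the product end? The ester oxygen and the bromide are the places to check, along with the energy. There, at 97% of the stretch of the path in which the bonds change the electronic energy at B3LYP-D3(BJ)/ma-def2-SVP (with p functions on hydrogen) in a conductor-like polarizable continuum model of acetonitrile is 0.5 kcal/mol above the complex of the two partners, with O7-C5 at 1.63 Å (bond order 0.73), C5-Br9 at 3.19 Å (0.03).

Do the bonds change together or one after the other? One marker for each bond settles where its change is centred. For the bond to bromine, C5-Br9 is half changed at 40% of the stretch of the path in which the bonds change. For the bond to oxygen, O7-C5 is half changed at 69% of that stretch. On the sequence as a whole, along the path C5-Br9 changes before O7-C5.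

How high is the barrier? The path's own top corresponds to a 16.0 kcal/mol barrier in electronic energy above the complex of the two partners at B3LYP-D3(BJ)/ma-def2-SVP (with p functions on hydrogen) in a conductor-like polarizable continuum model of acetonitrile. A second energy evaluation on the same geometries yields a 19.5 kcal/mol barrier in electronic energy above the complex of the two partners at ωB97M-V/def2-TZVP//B3LYP-D3(BJ)/ma-def2-SVP (with p functions on hydrogen) in a conductor-like polarizable continuum model of acetonitrile.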